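How high is the barrier for this ring to give up its sulfur dioxide, and how far does that number differ from level to level?

Let's start with the drawing, because it already tells us a good deal: `CC[C:3]1=[C:7](Cl)[CH2:9][S:4](=O)(=O)[CH2:2]1>>CC[C:3]([C:7](Cl)=[CH2:9])=[CH2:2].O=[S:4]=O`. The ring has five atoms: C3, C7, C9, S4 and C2. S4 carries two oxygens and is bonded to the two methylene carbons, C9 and C2. C3 and C7 share the double bond of the ring; C3 bears an ethyl group and C7 bears a chlorine.

Now read across the arrow. C9-S4 and C2-S4 must break, which frees the sulfur with its two oxygens. C9-C7 rises to a double bond, C3-C2 rises to a double bond, and C7-C3 drops to a single bond.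

The step drawn here, read from left to right, is a cheletropic loss of sulfur dioxide from a 3-sulfolene to a diene.

The saddle point and the minima on both sides were optimised at B3LYP-D3(BJ)/def2-SVP, and each other level we meet here is a single point on those geometries. So how much energy does the path need to reach its saddle point? Energies are given in electronic energy at B3LYP-D3(BJ)/def2-SVP in the gas phase, unless something else is named, and a barrier is counted from the minimum at the reactant end of the path. For the ring `CCC1=C(Cl)CS(=O)(=O)C1`, the calculation gives a 20.2 kcal/mol barrier in electronic energy above the minimum at the reactant end of the path at B3LYP-D3(BJ)/def2-SVP in the gas phase. Beside that barrier stands a reaction energy of 2.4 kcal/mol in electronic energy between the minima at the two ends of the path at B3LYP-D3(BJ)/def2-SVP in the gas phase.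

Now let's make one change at a time. What comes out at B3LYP-D3(BJ)/6-31G(d), where only the basis set differs? Here the path has a 24.0 kcal/mol barrier in electronic energy above the minimum at the reactant end of the path at B3LYP-D3(BJ)/6-31G(d)//B3LYP-D3(BJ)/def2-SVP in the gas phase. Its two ends are separated by a reaction energy of 7.7 kcal/mol in electronic energy between the minima at the two ends of the path at B3LYP-D3(BJ)/6-31G(d)//B3LYP-D3(BJ)/def2-SVP in the gas phase. As a shift, going from B3LYP-D3(BJ)/def2-SVP to B3LYP-D3(BJ)/6-31G(d)//B3LYP-D3(BJ)/def2-SVP, in electronic energy in the gas phase, raises the barrier, counted from the minimum at the reactant end of the path, by 3.8 kcal/mol.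

Next, keep that basis set and change the functional. What does M06-2X/6-31G(d) give for the same saddle point? The calculation now arrives at a 30.9 kcal/mol barrier in electronic energy above the minimum at the reactant end of the path at M06-2X/6-31G(d)//B3LYP-D3(BJ)/def2-SVP in the gas phase. Its two ends are separated by a reaction energy of 12.8 kcal/mol in electronic energy between the minima at the two ends of the path at M06-2X/6-31G(d)//B3LYP-D3(BJ)/def2-SVP in the gas phase. Finally, here is the shift for this level: going from B3LYP-D3(BJ)/def2-SVP to M06-2X/6-31G(d)//B3LYP-D3(BJ)/def2-SVP, in electronic energy in the gas phase, raises the barrier, counted from the minimum at the reactant end of the path, by 10.7 kcal/mol.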